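The two furans, `COc1ccco1` with its methoxy group and `CCc1ccco1` with its ethyl group, each meet the imine `CC/C=N/C`. With labels, the methoxy member reads `CO[c:8]1o[cH:6][cH:7][cH:2]1.CC/[CH:3]=[N:1]/C>>CC[C@@H:3]1[C@:8]2(OC)O[C@@H:6]([CH:7]=[CH:2]2)[N:1]1C`. The varied group sits on C8, an atom that gains a bond: C8-C3 forms there. C6, which carries hydrogen, is the other furan carbon that gains a bond: C6-N1 forms there. Along the way C3-N1 drops to a single bond, C8-C2 drops to a single bond, C7-C6 drops to a single bond and C2-C7 rises to a double bond. Both members take the exo path, through a ring of six reacting atoms.

What should the change on C8 do to the barrier? The forecaster reasoned that a stronger donor on the furan should lower it. It expected methoxy to donate more strongly than ethyl through its oxygen lone pair. It argued that the oxygen should steady the positive character developing on C8. It judged that methoxy would need less room than ethyl at that carbon. The forecaster concluded that the methoxy member would have the lower barrier, and it guessed a size for the gap.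

The level is ωB97M-V/def2-TZVP//B3LYP-D3(BJ)/def2-SVP in the gas phase, the energies are given in electronic energy and a barrier is counted from the separated molecules, unless something else is named. The blind forecast that the methoxy member would have the lower barrier does not hold: the barrier in electronic energy above the separated molecules at ωB97M-V/def2-TZVP//B3LYP-D3(BJ)/def2-SVP in the gas phase for the ethyl member, 29.4 kcal/mol, is lower than that for the methoxy member, 30.5 kcal/mol. On the size of the gap, the blind forecast of 2.5 kcal/mol for the gap by which the methoxy member would lie below the other, both barriers taken in electronic energy above the separated molecules at ωB97M-V/def2-TZVP//B3LYP-D3(BJ)/def2-SVP in the gas phase, came out 3.6 kcal/mol too large. Between the two furans, the barrier in electronic energy above the separated molecules at ωB97M-V/def2-TZVP//B3LYP-D3(BJ)/def2-SVP in the gas phase of the methoxy member lies 1.1 kcal/mol above that of the ethyl member.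

What do the two saddle points look like? By bond order is meant the Wiberg bond order in the IAO basis, at B3LYP-D3(BJ)/def2-SVP. The bond to look at is C8-C3, at the carbon that carries the group, and its partner is C6-N1. C8-C3 and C6-N1 are about equally far along at the transition state of the ethyl member, and C6-N1 and C8-C3 are about equally far along at the transition state of the methoxy member. The two members are about the same in the mean share of their change in bond order that the two forming bonds have made, the share of its change in bond order that C8-C3 has made, the share of its change in bond order that C6-N1 has made and the synchronicity, all at the transition state. As for the place on the path, the transition state is central in both members.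

Where does the step end? The methoxy member arrives at `CC[C@H]1N(C)[C@@H]2C=C[C@@]1(OC)O2`, the ethyl member at `CC[C@@H]1N(C)[C@H]2C=C[C@]1(CC)O2`. The reaction energy in electronic energy between the separate, relaxed molecules of the two sides at ωB97M-V/def2-TZVP//B3LYP-D3(BJ)/def2-SVP in the gas phase for the methoxy member, -5.4 kcal/mol, is lower than that for the ethyl member, -2.5 kcal/mol.

How far does the difference in barrier hang on the level of theory? The barrier in electronic energy above the separated molecules at B3LYP-D3(BJ)/def2-SVP in the gas phase for the ethyl member, 26.9 kcal/mol, and that for the methoxy member, 27.4 kcal/mol, are about the same.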